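Faced with `CC(C)(C)O[C@@:8](Oc1ccccc1)([N@@H+:10]1CC(Cc2nnc(Cc3nc4ccccc4[nH]3)o2)=C2C=CC=C[C@H]21)[O-:4].[O:3]=[c:6]1[nH:7]cccc1>>c1ccc(cc1)O[C@:8](OC(C)(C)C)([N:10]1[C@@H]2C=CC=CC2=C(C1)Cc1nnc(o1)Cc1nc2ccccc2[nH]1)[OH:4].[n:7]1[c:6]([OH:3])cccc1`, the forecaster thought of the pyridone as a shuttle working at both ends at once. The change drawn is a proton relay by way of 2-pyridone that turns a zwitterionic tetrahedral adduct into the neutral form. As drawn, C8 of the substrate bears a tert-butoxy group, a phenoxy group, the formally negative O4 and the formally positive N10. The pyridone carries H7 on N7 and has O3 on C6. Two bonds form, O4-H7 and H10-O3, and two break, N10-H10 and N7-H7.

In the gas phase, the forecaster reasoned that the substrate would be very high in energy because nothing would stabilise its separated charges. Its alkoxide should be strongly basic, and its ammonium should be strongly acidic. The forecaster judged that neutralising these charges would release far more energy than forming the hydroxypyridine would cost, mistaking it for the less favoured tautomer, though in the gas phase it is slightly more stable than the pyridone. The step should therefore be strongly downhill, and its barrier should be low. The forecaster expected little heavy-atom reorganisation because both hydrogens should sit in short contacts between the partners.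

For the two hydrogens, the forecaster reasoned that H7 should go first because the alkoxide was the strongest driving force. H7 was expected to be substantially transferred at the saddle point, with O4-H7 close to a finished hydroxyl bond. The forecaster reasoned that the departing H7 would leave negative charge on the pyridone oxygen, and that this charge would pull H10 from the ammonium. H10 should therefore transfer second, with H10-O3 a short contact at the saddle point.

The energies and structures were obtained with a neural network potential, OrbMol v2. Barriers start from the reactant-side minimum, as gas-phase electronic energy; at the start of the path the molecules lie together as one complex. The step carries a barrier of 7.5 kcal/mol. The blind forecast of 2.5 kcal/mol for the barrier came out 5.0 kcal/mol too low. The same calculation finds a reaction energy that comes to -1.6 kcal/mol from one end of the path to the other, the products lying together as one complex. At this level, from complex to complex, the step is less downhill than the forecaster expected. Just one starting conformer and arrangement of the partners was followed.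

The geometries come next, beginning with the two bonds that break. The reactants show an N10-H10 distance of 1.04 Å at the reactant end of the path and an N7-H7 distance of 1.04 Å at the path's start. The saddle point shows N10-H10 measuring 1.12 Å at the transition state and an N7-H7 distance of 1.39 Å at the transition state. The bond orders are Wiberg values, from GFN2-xTB. For these same two bonds, the saddle point has a bond order of 0.67 for N10-H10 at the transition state and a bond order of 0.32 for N7-H7. Two further bonds in the reacting ring of atoms belong in this picture, and the saddle point gives them a bond order of 1.11 for C8-O4 and a bond order of 1.36 for O3-C6.

The bond at O4 comes next, and the computed structure has a bond order of 0.55 for O4-H7 and an O4-H7 distance of 1.13 Å in the transition state. The guess of 1.17 Å for O4-H7 turned out 0.04 Å too long. The products show O4-H7 of length 1.00 Å at the path's product end.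

Turning to the bond at O3, the products show an H10-O3 separation of 0.99 Å at the end of the path. The saddle point, for its part, has a bond order of 0.22 for H10-O3 at the saddle and an H10-O3 distance of 1.46 Å in the transition structure. The guess of 1.45 Å for H10-O3 turned out 0.01 Å too short. The potential stands in for ωB97M-V/def2-TZVPD. The energy of the saddle point was lowered by three tenths of a kcal/mol, to match DFT on related steps. Electronic energies contain no zero-point energy, while a hydrogen moves in this step.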